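`c1ccc([C:9]#[N+:2][CH2-:5])cc1.FC(F)(F)OC[C:7]#[CH:6]>>FC(F)(F)OC[C:7]1=[CH:6][C:9](c2ccccc2)=[N:2][CH2:5]1`

`[CH:9]#[N+:2][CH2-:5].FC(F)(F)OC[C:7]#[CH:6]>>FC(F)(F)OC[C:7]1=[CH:6][CH:9]=[N:2][CH2:5]1`

The two reactions drawn here belong to one class: read from left to right, each is a 1,3-dipolar cycloaddition of a nitrile ylide to an alkyne.

One change separates the two structures: in the phenyl member C9 carries a phenyl ring, and in the hydrogen member it carries a hydrogen atom. Everything else is drawn alike. Each member starts from two molecules. The nitrile ylide is a three-atom chain of C9, N2 and C5: C9 is triple-bonded to N2, N2 holds a formal plus charge, and C5 is a methylene end with a formal minus charge. One alkyne serves both members. Its terminal carbon, C6, bears a hydrogen. Its internal carbon, C7, bears a methylene group, and an oxygen links that methylene to a trifluoromethyl group.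

Two bonds form in each member: C9-C6 joins one end of the ylide to the terminal alkyne carbon, and C5-C7 joins the other end to the internal alkyne carbon. No bond breaks as drawn. C6-C7 drops to a double bond. The carbon-nitrogen triple bond of the ylide appears as a double bond in the product.

The changed group sits directly on a reacting atom: C9 gains the new bond to C6 and keeps its phenyl ring or hydrogen atom.

Each product is a neutral five-membered ring of four carbons and one nitrogen. Going round it: C7, C6, C9, N2, C5, and back to C7.

The geometries come from the gas phase for both media; two barriers that lie 1.0 kcal/mol or less apart count as too close to call; the zero of both barriers is the separated molecules; the barriers are given in electronic energy, all of them at B3LYP-D3(BJ)/def2-SVP.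

In the gas phase one finds a barrier of 2.2 kcal/mol for the phenyl member and of 3.9 kcal/mol for the hydrogen member; between the two lies a gap of 1.7 kcal/mol, the phenyl member being the lower.

The phenyl member's barrier stands at 2.7 kcal/mol and the hydrogen member's at 4.7 kcal/mol in a conductor-like polarizable continuum model of toluene: the two lie 2.0 kcal/mol apart, and the phenyl member has the lower barrier.

With the change of medium the phenyl member's barrier moves by +0.5 kcal/mol and the hydrogen member's by +0.8 kcal/mol; the hydrogen member's barrier less the phenyl member's makes a gap of +1.7 kcal/mol before the change and of +2.0 kcal/mol after, a move of 0.3 kcal/mol.

Taking the counted pairs of the class together, 164 pairs of 191 reactions, the median size of a barrier's move is 1.0 kcal/mol, that of a gap's move 0.3 kcal/mol; 0.5 kcal/mol or less is the move of eight gaps in ten; the order that is called in the gas phase, in 113 pairs, stands in the conductor-like model of toluene in 108, is turned round in none and is too close to call in 5; this pair is one of those counted.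

When a further pair of the class is taken up, the gap in the conductor-like model of toluene is usually found within 0.5 kcal/mol of the gap in the gas phase; a single barrier is another matter: its median move, 1.0 kcal/mol, is at least twice the gap's, 0.3 kcal/mol; these numbers are on the change of medium alone, not on how true the continuum model is.

This pair's own move of the gap, 0.3 kcal/mol, lies within the 0.5 kcal/mol that covers eight cases of ten; and the order stands: the lower barrier is the phenyl member's in the gas phase and in the conductor-like model of toluene.

How often such an estimate holds was counted on some computed cases of the class; for further cases it may hold less often.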